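Exam question: in the step `O[CH:9]=[O:7].C[C:3](C)=[C:5](C)C>>C[C:3]1(C)[C@H:9](O)[O:7][C:5]1(C)C`, which bonds change between the two molecules, and what does the barrier of this step come to?

The ring of atoms in which the bonds change consists, at the saddle point, of the four reacting atoms C3, C9, O7 and C5. A class here gathers steps in which the same bonds change; in this step a carbon-carbon bond forms, a carbon-oxygen bond forms, a carbon-carbon double bond becomes a single bond and a carbon-oxygen double bond becomes a single bond; its fellow members are steps that start from two molecules, from a public data set, recomputed here. Of a structure only the changing bonds, and which of them have an atom in common, decide on membership; 10 non-hydrogen atoms is the largest member's size.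

One molecule is formic acid, `O[CH:9]=[O:7]`. Its carbon, C9, bears a hydrogen and a hydroxyl group and is double-bonded to O7. The other is tetramethylethylene, `C[C:3](C)=[C:5](C)C`, whose carbons C3 and C5 are joined by the double bond, and each of these two carbons bears two methyl groups. The alkene carbon C3 bonds to the carbonyl carbon of the acid: C3-C9 forms. The alkene carbon C5 bonds to the carbonyl oxygen: C5-O7 forms. In the same step C5-C3 drops to a single bond, and C9-O7 drops to a single bond. New in the product, `C[C:3]1(C)[C@H:9](O)[O:7][C:5]1(C)C`, is a four-membered ring holding one oxygen, an oxetane. C9 now bears four different groups through single bonds: its hydrogen, its hydroxyl group, O7 and C3, and it is drawn as a stereocentre. O7 now bears two carbons, and C3 and C5 each bear two methyl groups and two ring neighbours.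

Measured from the separated molecules, the two barriers share one level, B3LYP-D3(BJ)/def2-SVP, which also gave geometries and harmonic frequencies; each gas counts as ideal, 1 atm, 298.15 K; in this class two molecules meet at the saddle point. To the electronic barrier are added the changes in zero-point energy and thermal enthalpy and the entropy term, which is minus the temperature times the change in entropy. The electronic barrier of this step, 47.0 kcal/mol, becomes 60.5 kcal/mol in free energy: the correction amounts to +13.5 kcal/mol. +13.8 kcal/mol is the entropy term by itself: where two molecules moved and turned freely, one unit does so at the saddle point, and the rest has become vibration. Four in five of 181 counted steps of the class show a correction from +12.1 kcal/mol to +15.3 kcal/mol, median +13.7 kcal/mol; this step's correction lies inside that range. For a further step of the class: its electronic barrier plus 13.7 kcal/mol, margin 1.6 kcal/mol: enough in at least four of five counted steps. 47.0 kcal/mol plus 13.7 kcal/mol makes 60.7 kcal/mol; computed: 60.5 kcal/mol; the gap, 0.2 kcal/mol, lies inside the margin.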